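`C[C:9](=[O:8])[C:10](c1ncco1)=[C:2]=[O:5].C[C:3](C(F)(F)F)=[O:4]>>C[C:9]1=[C:10](c2ncco2)[C:2](=[O:5])[O:4][C@@:3](C)(C(F)(F)F)[O:8]1`

`C[C:9](=[O:8])[C:10](CC#N)=[C:2]=[O:5].C[C:3](C(F)(F)F)=[O:4]>>C[C:9]1=[C:10](CC#N)[C:2](=[O:5])[O:4][C@@:3](C)(C(F)(F)F)[O:8]1`

Taken from left to right as drawn, the one reaction is a [4+2] cycloaddition of an alpha-oxoketene with a carbonyl compound to a 1,3-dioxin-4-one and so is the other.

Same in both, so noted once: the oxazol-2-yl member and the cyanomethyl member have the same ketone partner on the left, with a methyl and a trifluoromethyl group on its carbonyl carbon C3, and the same alpha-oxoketene frame in the other molecule, an acetyl carbonyl C9 with O8 attached to C10, and the ketene chain C10, C2, O5. The left-hand side of each reaction is those two separate molecules. The right-hand side of each is one molecule, with a six-membered ring running O8, C3, O4, C2, C10, C9.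

New on the right: two bonds, O8-C3 and C2-O4, and these close the ring. No pair of bonded atoms comes apart; what is gone is double bonds. O8-C9 drops to a single bond, C10-C2 drops to a single bond, C3-O4 drops to a single bond, and C9-C10 rises to a double bond.

The one changed group is the substituent on C10. In the oxazol-2-yl member it is an oxazole ring, bonded through the ring carbon between its oxygen and its nitrogen. In the cyanomethyl member it is a methylene carbon carrying a cyano group, and that cyano group is one atom away from C10. On both sides of both reactions the group sits directly on C10, an atom whose bonds change, and next to C9 and C2.

One definition serves both members: right-hand side less left-hand side, taken between the separate, relaxed molecules of the two sides; reaction energies are ranked with their signs, the more negative being the lower, and not ranked at 1.0 kcal/mol or less apart; reactants and products keep the structures optimised at B3LYP-D3(BJ)/def2-SVP, where their harmonic frequencies are computed as well; what is compared throughout is the reaction energy at B3LYP-D3(BJ)/def2-SVP in the gas phase; each free energy is that of ideal gases at 1 atm and 298.15 K; a product that is one molecule has less free motion than the two reactants had, and only the free energy counts that loss of entropy. In electronic energy the oxazol-2-yl member shows a reaction energy of -32.8 kcal/mol, the cyanomethyl member one of -34.9 kcal/mol: a difference of 2.1 kcal/mol, and the cyanomethyl member lies lower. The oxazol-2-yl member has a reaction energy of -13.7 kcal/mol in free energy, the cyanomethyl member one of -14.2 kcal/mol: too close to call, the difference being 0.5 kcal/mol. The difference, the cyanomethyl member's reaction energy less the oxazol-2-yl member's, is what a formal exchange would cost or give: the cyanomethyl member's reaction forwards together with the oxazol-2-yl member's backwards. The step from electronic energy to free energy changes the reaction energy of the oxazol-2-yl member by +19.1 kcal/mol and that of the cyanomethyl member by +20.7 kcal/mol; the difference reads -2.1 kcal/mol in electronic energy and -0.5 kcal/mol in free energy and so changes by 1.6 kcal/mol. The count for this class covers 824 pairs built from 468 reactions: the median sizes are 19.7 kcal/mol for the shift of a reaction energy and 0.4 kcal/mol for the change of a difference; in eight pairs out of ten the change stays at 0.8 kcal/mol or less; ranking is possible in electronic energy for 551 pairs: in free energy the ranking comes out the same in 498, opposite in 3, too close to call in 50; this pair was itself counted. In the case of one more pair from this class, no correction is applied: the difference in electronic energy is taken over in free energy, and eight times out of ten that misses by 0.8 kcal/mol or less; the ranking is kept in 498 of 551 ranked pairs; single reaction energies are shifted at least twice as much, 19.7 kcal/mol against 0.4 kcal/mol in the median; what is measured is the change of the kind of energy, not the error of the harmonic treatment. For this pair the rule is off by 1.6 kcal/mol, a miss outside the 0.8 kcal/mol that covers eight pairs in ten; the ranking that can be given in electronic energy, with the cyanomethyl member lower, is too close to call in free energy.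

How often such an estimate holds was counted on some computed cases of the class; for further cases it may hold less often.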